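`c1ccc(/[CH:5]=[CH:4]\[O:1][CH2:6][C:2]#[CH:3])cc1`

A: C5-C3 has to be made and O1-C6 has to be broken in `c1ccc(/[CH:5]=[CH:4]\[O:1][CH2:6][C:2]#[CH:3])cc1>>c1ccc([C@@H:5]([CH:3]=[C:2]=[CH2:6])[CH:4]=[O:1])cc1`.

B: Where do those atoms stand in the reactant?

A: Read along the chain. C5 carries the phenyl group and is double-bonded to C4. C4 is bonded to O1, O1 to the methylene carbon C6, and C6 to C2, which is triple-bonded to the terminal carbon C3.

B: So the atoms that join are the two ends of that chain?

A: Yes. C5 and C3 are the ends of a chain of six atoms, and O1-C6 lies in the middle of it. At the saddle point the six reacting atoms form a ring.

B: What happens to the bonds in between?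

A: C4-O1 rises to a double bond, and C4 ends up as the carbon of an aldehyde group. C5-C4 drops to a single bond. C6-C2 rises to a double bond, and C2-C3 drops from a triple to a double bond.

B: What does the alkyne end become?

A: An allene. C2 stands between two double bonds, C6 is now a terminal methylene carbon, and C3 holds the new bond to C5.

B: And C5 itself?

A: In the product C5 has four different substituents: a hydrogen, the phenyl group, the aldehyde carbon C4 and the allene carbon C3.

B: Does any hydrogen change place?

A: None does. C3, C4 and C5 each keep their one hydrogen, C6 keeps its two, and C2 has none on either side.

B: What is the count of bonds?

A: One forms, one breaks and four change order, all in the same step.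

B: How high a barrier does the calculation find for this step?

A: Energies are electronic, at B3LYP-D3(BJ)/def2-SVP; the barrier is counted from the minimum at the reactant end of the path; each number in a solvent rests on single points at the gas-phase geometries and is set against the gas phase; 0.5 kcal/mol or less counts as about the same. The calculation finds a barrier of 27.5 kcal/mol in the gas phase. In the conductor-like model acetonitrile raises the barrier by 0.5 kcal/mol and toluene raises it by 0.3 kcal/mol: both count as about the same as in the gas phase. In SMD acetonitrile raises the barrier by 0.8 kcal/mol and toluene raises it by 0.3 kcal/mol: the second counts as about the same as in the gas phase.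

B: For each solvent the two continuum models, the conductor-like one and SMD, give barriers within 0.5 kcal/mol of each other. The charges are IAO charges. The labelled atoms are O1, C2, C3, C4, C5 and C6 as drawn, and at them C5-C3 forms, O1-C6 breaks, C4-O1 and C6-C2 rise to double bonds, C5-C4 drops to a single bond and C2-C3 drops from a triple to a double bond.

A: The labelled atoms bear 0.20 e more charge, whatever its sign, at the transition state than at the reactant end of the path. Of every 100 of the 2,962 steps computed alike whose labelled atoms bear over 0.10 e more charge, signs aside, at the transition state, acetonitrile in the conductor-like model lowers the barrier in 71, leaves it about the same in 20 and raises it in 9: this step is one of the 20 with about the same barrier; in SMD acetonitrile raises this step's barrier.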